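Question: for the step `Fc1cccc([C:5]2=[CH:2][C@@H:9]3O[C@H:3]2[CH:4]=[CH:1]3)c1>>Fc1cccc(-[c:5]2[cH:2][cH:9]o[cH:3]2)c1.[CH:1]#[CH:4]`, which bonds change between which atoms, and what barrier does the calculation give for it?

The reactant `Fc1cccc([C:5]2=[CH:2][C@H:9]3[CH:1]=[CH:4][C@@H:3]2O3)c1` carries a fluorophenyl group on C5, with the fluorine meta to the point of attachment. C5 is joined by a double bond to C2, which bears one hydrogen, and by a single bond to the bridgehead carbon C3. C2 is joined to the other bridgehead carbon, C9. Each bridgehead bears one hydrogen, and the oxygen links the two. The second carbon bridge between them is C4-C1, a double bond whose carbons each bear one hydrogen and no other group. The drawn skeleton holds a six-membered carbocycle and two five-membered rings that share the oxygen.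

As drawn, from left to right, this step is a retro-Diels-Alder loss of an alkyne from a 7-oxanorbornadiene to a furan.

Two bonds break, C9-C1 and C3-C4, and no bond forms as drawn. These are the two single bonds that tie the C4-C1 bridge to the bridgeheads, and their loss leaves that bridge as acetylene, `[CH:1]#[CH:4]`. C4-C1 becomes the triple bond of that molecule. C9-C2 and C5-C3 each rise to a double bond, and C2-C5 drops to a single bond. What is new in `Fc1cccc(-[c:5]2[cH:2][cH:9]o[cH:3]2)c1` is the furan ring, which bears the fluorophenyl group on C5 and one hydrogen on each of C2, C3 and C9.

Geometries from B3LYP-D3(BJ)/def2-SVP; on them electronic energies in the gas phase, barriers from the reactant at its lowest located minimum. This step's barrier reads 36.9 kcal/mol at B3LYP-D3(BJ)/def2-SVP and 41.6 kcal/mol at ωB97M-V/def2-TZVP, a move by +4.7 kcal/mol. Among the 153 steps of its class computed alike the median move is +5.4 kcal/mol; between +3.9 kcal/mol and +7.1 kcal/mol lie eight of ten: this step lies inside that span. Add the class's median to a barrier at B3LYP-D3(BJ)/def2-SVP: in eight of ten or more of these steps the sum lay within 1.7 kcal/mol of the barrier at ωB97M-V/def2-TZVP; on a next step of the class allow for as much. Held against this step: the sum, 42.3 kcal/mol, lies 0.7 kcal/mol from the barrier at ωB97M-V/def2-TZVP, 41.6 kcal/mol: inside the allowance.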